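Here is your molecule: `Cc1ccc(-c2c(C)c(-c3ccc(C)c(C)c3)[c:2]([NH:3][C:5]([CH3:1])=[O:4])c(C)c2[C@@H](OC(C)(C)C)C(=O)O)cc1C`

How high is the barrier for turning its amide? Start at the carboxylic acid on the far end. That acid hangs on a carbon that also bears a tert-butoxy group and joins the central benzene ring. Step to the neighbouring ring carbon with its methyl group, and the next ring carbon is C2, which has a dimethylphenyl group on its other side. From C2 the path goes to N3, which holds H3, and on to C5, which carries O4 and the methyl carbon C1. The moving part is C5-N3. What happens here is a turn around the bond from carbon to nitrogen in an N-aryl amide. C2 and H3 trade places: C2 is on the side of O4 before the turn, H3 after the turn. Both geometries and energies come from OrbMol v2, a neural network potential.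

A forecaster worked blind first, with the structures, the kind of step and a remark on the starting form, and no number. It read C5-N3 as the partial double bond of a secondary amide, and it judged that the methyl and the dimethylphenyl group flanking C2 forced the aryl ring to stand nearly perpendicular to the amide plane. That removed most of the conjugation between the nitrogen lone pair and the ring, leaving the nitrogen to donate almost fully into the carbonyl, and the forecaster therefore pictured the barrier of an ordinary secondary amide, not the somewhat lower barrier of a flat anilide. At the saddle it saw the lone pair decoupled from the carbonyl, the nitrogen pyramidalized and the axis stretched towards single-bond length, with nothing around the molecule to stabilize the polar start. For the end form it weighed the ring crowding the methyl C1, which normally costs energy. It then reasoned that a perpendicular ring eased this, with C1 sitting over the ring face and gaining dispersion contact, perhaps helped by the flanking aryl group, and it placed the end form only a little above the start.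

Now the calculation. Energies are gas-phase electronic energy, counted from the first minimum, unless noted. It finds a saddle point 17.5 kcal/mol above the start in electronic energy. The path was followed from a single initial conformer. For the barrier in electronic energy the guess, 17.5 kcal/mol, equals what was computed. C5-N3 goes from 1.37 Å through 1.45 Å at the saddle point to 1.37 Å. On the axis at the transition state the forecaster said 1.44 Å, which is 0.01 Å too short. C5-O4 measures 1.20 Å at the saddle point, against 1.21 Å before the turn and 1.22 Å after the turn. C5-C1 moves from 1.51 Å through 1.50 Å in the transition structure to 1.51 Å. The angle sum at N3 goes from 354° before the turn to about 335° in the transition structure and to 360° after the turn. Before the turn the dihedral angle O4-C5-N3-H3 is about -165°, at the transition state 44°, after the turn about 0°. At the transition state the torsion angle O4-C5-N3-C2 comes to -79°; it is about -15° before the turn and about -175° after the turn. At the saddle point C2 and H3 straddle the carbonyl plane and lean toward O4. The group joined through N3-C2 turns as well. Only one of the two paths over the top was followed. The end form sits behind a barrier of 14.3 kcal/mol in electronic energy for the way back. The step ends 3.2 kcal/mol above its start in electronic energy. The forecast of 2.0 kcal/mol for the end minus the start in electronic energy proved 1.2 kcal/mol too low. Thermal corrections give 18.3 kcal/mol as the free energy of activation at 298 K and one atmosphere (Grimme's treatment of low modes), and the free energy of the step at 298 K comes to 2.4 kcal/mol. OrbMol v2 was fitted to ωB97M-V with def2-TZVPD.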